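The reaction as drawn is `c1ccc([C:4]([CH:3]=[C:6]=[O:9])=[O:2])cc1.C1C[C:8](=[O:5])C1>>c1ccc([C:4]2=[CH:3][C:6](=[O:9])[O:5][C:8]3(CCC3)[O:2]2)cc1`. C4 carries the phenyl ring and O2. C3 carries one hydrogen and joins C4 to the ketene carbon C6, which bears O9. The second molecule is a ketone. Its carbonyl group sits in a four-membered ring, and the carbon of that group, C8, bears O5. The drawn product holds a six-membered ring. Two bonds form, O2-C8 and C6-O5. C4-C3 rises to a double bond, while O2-C4, C3-C6 and C8-O5 each drop to a single bond.

The step drawn here, read from left to right, is a [4+2] cycloaddition of an alpha-oxoketene with a carbonyl compound to a 1,3-dioxin-4-one.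

The forecaster reasoned that the reacting orbitals would lie in the plane of the ketene. It expected the phenyl group on C4 to stabilise the build-up of charge. It expected C8 to go readily from trigonal to tetrahedral in its four-membered ring. The barrier should then stay below that of a classical all-carbon cycloaddition. The forecaster reasoned that the energy-rich ketene would be consumed and that two pi bonds would be traded for two sigma bonds. It expected the new ring to cost some energy, yet the net change should be downhill.

How high is the saddle point? For the count, what follows is electronic energy at ωB97M-V/def2-TZVP on geometries from B3LYP-D3(BJ)/def2-SVP in the gas phase wherever nothing else is named, with each barrier counted from the separated molecules. The calculation places the saddle point at a barrier of 2.6 kcal/mol in electronic energy above the separated molecules at ωB97M-V/def2-TZVP//B3LYP-D3(BJ)/def2-SVP in the gas phase. On the height of this saddle point: the blind forecast of 13.0 kcal/mol for the barrier in electronic energy above the separated molecules at ωB97M-V/def2-TZVP//B3LYP-D3(BJ)/def2-SVP in the gas phase lies 10.4 kcal/mol over the calculated value.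

Zero-point energy is the vibrational energy that a molecule keeps even in its lowest vibrational state. With that term included, the saddle point stands at a barrier of 4.7 kcal/mol in electronic energy with zero-point energy above the separated molecules at ωB97M-V/def2-TZVP//B3LYP-D3(BJ)/def2-SVP in the gas phase. The enthalpy count gives a barrier of 3.8 kcal/mol in enthalpy above the separated molecules at ωB97M-V/def2-TZVP//B3LYP-D3(BJ)/def2-SVP in the gas phase. Free energy is the next kind, and there the calculation has a barrier of 19.2 kcal/mol in free energy (harmonic, 1 atm) above the separated molecules at ωB97M-V/def2-TZVP//B3LYP-D3(BJ)/def2-SVP in the gas phase. The treatment of the low modes brings a barrier of 18.8 kcal/mol in free energy (low modes after Grimme, 1 atm) above the separated molecules at ωB97M-V/def2-TZVP//B3LYP-D3(BJ)/def2-SVP in the gas phase. A change of standard state then gives a barrier of 16.9 kcal/mol in free energy (low modes after Grimme, 1 M) above the separated molecules at ωB97M-V/def2-TZVP//B3LYP-D3(BJ)/def2-SVP in the gas phase. Kept harmonic, that standard state gives a barrier of 17.3 kcal/mol in free energy (harmonic, 1 M) above the separated molecules at ωB97M-V/def2-TZVP//B3LYP-D3(BJ)/def2-SVP in the gas phase.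

The count can also start from the complex that the two partners form. That zero gives a barrier of 10.0 kcal/mol in electronic energy above the complex of the two partners at ωB97M-V/def2-TZVP//B3LYP-D3(BJ)/def2-SVP in the gas phase. On the same zero, the free-energy count stands at a barrier of 13.3 kcal/mol in free energy (low modes after Grimme, 1 M) above the complex of the two partners at ωB97M-V/def2-TZVP//B3LYP-D3(BJ)/def2-SVP in the gas phase. Counted from the complex of the two partners the barrier in electronic energy at B3LYP-D3(BJ)/def2-SVP in the gas phase is 9.3 kcal/mol higher than counted from the separated molecules. The depth of the complex is no sharp number here: in a double-zeta basis close partners borrow each other's basis functions, and that lowers both the complex and the transition state by a few kcal/mol against the separated molecules.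

The step delivers a -29.5 kcal/mol reaction energy in electronic energy between the separate, relaxed molecules of the two sides at ωB97M-V/def2-TZVP//B3LYP-D3(BJ)/def2-SVP in the gas phase. The blind forecast of -21.0 kcal/mol for the reaction energy in electronic energy between the separate, relaxed molecules of the two sides at ωB97M-V/def2-TZVP//B3LYP-D3(BJ)/def2-SVP in the gas phase lies 8.5 kcal/mol over the calculated value. The path itself closes with a -22.1 kcal/mol reaction energy in electronic energy between the minima at the two ends of the path at ωB97M-V/def2-TZVP//B3LYP-D3(BJ)/def2-SVP in the gas phase. The same minima show a -21.6 kcal/mol reaction energy in electronic energy between the minima at the two ends of the path at B3LYP-D3(BJ)/def2-SVP in the gas phase.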